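On one side stands `O=[C:2]=[C:9](Cl)Cl`: two chlorine atoms sit on C9, and its neighbour C2 carries the oxygen. On the other side stands `CCC[C:3]#[C:8]CC`, with a propyl group on C3 and an ethyl group on C8. The product as drawn is `CCC[C:3]1=[C:8](CC)[C:9](Cl)(Cl)[C:2]1=O`. Two bonds form, C9-C8 and C2-C3, and the product holds a four-membered ring. C9-C2 drops to a single bond. In the product, C3-C8 stands as a double bond and C2 still carries its oxygen.

The step drawn here, read from left to right, is a [2+2] cycloaddition of a ketene with an alkyne to a cyclobutenone.

How high is the barrier on the way to that ring? And how many numbers can one saddle point carry? Unless the sentence names something else, read every energy as electronic energy at ωB97M-V/def2-TZVP on geometries from B3LYP-D3(BJ)/def2-SVP in the gas phase and every barrier as measured from the separated molecules. The calculation gives this step a barrier that comes to 10.2 kcal/mol in electronic energy above the separated molecules at ωB97M-V/def2-TZVP//B3LYP-D3(BJ)/def2-SVP in the gas phase.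

What happens to that figure when the kind of energy is varied? Zero-point energy is the vibrational energy that a molecule keeps even at absolute zero. With it included, the step has a barrier that comes to 10.5 kcal/mol in electronic energy with zero-point energy above the separated molecules at ωB97M-V/def2-TZVP//B3LYP-D3(BJ)/def2-SVP in the gas phase. In enthalpy, the step shows a barrier that comes to 10.2 kcal/mol in enthalpy above the separated molecules at ωB97M-V/def2-TZVP//B3LYP-D3(BJ)/def2-SVP in the gas phase. Passing to free energy, the step has a barrier that comes to 23.4 kcal/mol in free energy (harmonic, 1 atm) above the separated molecules at ωB97M-V/def2-TZVP//B3LYP-D3(BJ)/def2-SVP in the gas phase. The other treatment of the low modes gives a barrier that comes to 24.1 kcal/mol in free energy (low modes after Grimme, 1 atm) above the separated molecules at ωB97M-V/def2-TZVP//B3LYP-D3(BJ)/def2-SVP in the gas phase. With the other standard state, the harmonic treatment gives a barrier that comes to 21.5 kcal/mol in free energy (harmonic, 1 M) above the separated molecules at ωB97M-V/def2-TZVP//B3LYP-D3(BJ)/def2-SVP in the gas phase. The low-mode treatment on that same standard state gives a barrier that comes to 22.2 kcal/mol in free energy (low modes after Grimme, 1 M) above the separated molecules at ωB97M-V/def2-TZVP//B3LYP-D3(BJ)/def2-SVP in the gas phase.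

What do other levels of theory give for the same structures? Keeping the structures of the saddle point and of the minima on both sides as B3LYP-D3(BJ)/def2-SVP gave them, the barrier in electronic energy above the separated molecules in the gas phase is 4.6 kcal/mol at B3LYP-D3(BJ)/def2-SVP, 10.9 kcal/mol at B3LYP/6-31G(d), 7.0 kcal/mol at B3LYP-D3(BJ)/def2-TZVP, 8.4 kcal/mol at ωB97X-D/6-311+G(d,p) and 10.2 kcal/mol at ωB97M-V/def2-TZVP. Each of the others can also be set against the level that supplied the geometries. For the first comparison, from B3LYP-D3(BJ)/def2-SVP to B3LYP/6-31G(d)//B3LYP-D3(BJ)/def2-SVP the barrier, counted from the separated molecules, rises by 6.3 kcal/mol; both barriers are in electronic energy in the gas phase. For the second, from B3LYP-D3(BJ)/def2-SVP to B3LYP-D3(BJ)/def2-TZVP//B3LYP-D3(BJ)/def2-SVP the barrier, counted from the separated molecules, rises by 2.4 kcal/mol; both barriers are in electronic energy in the gas phase. For the third, from B3LYP-D3(BJ)/def2-SVP to ωB97X-D/6-311+G(d,p)//B3LYP-D3(BJ)/def2-SVP the barrier, counted from the separated molecules, rises by 3.8 kcal/mol; both barriers are in electronic energy in the gas phase.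

Which way does a surrounding continuum move the barrier, and by how much? Going from the gas phase to a conductor-like polarizable continuum model of toluene at B3LYP-D3(BJ)/def2-SVP, in electronic energy, lowers the barrier, counted from the separated molecules, by 2.1 kcal/mol. Likewise, going from the gas phase to the SMD (solvation model based on density) continuum model of toluene at B3LYP-D3(BJ)/def2-SVP, in electronic energy, lowers the barrier, counted from the separated molecules, by 1.6 kcal/mol. For the other solvent, going from the gas phase to a conductor-like polarizable continuum model of acetonitrile at B3LYP-D3(BJ)/def2-SVP, in electronic energy, lowers the barrier, counted from the separated molecules, by 4.0 kcal/mol. Likewise again, going from the gas phase to the SMD (solvation model based on density) continuum model of acetonitrile at B3LYP-D3(BJ)/def2-SVP, in electronic energy, lowers the barrier, counted from the separated molecules, by 3.9 kcal/mol.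

Where does the step lead once the ring has closed? The step has a -53.4 kcal/mol reaction energy in electronic energy between the minima at the two ends of the path at B3LYP-D3(BJ)/def2-SVP in the gas phase. It also shows a -53.2 kcal/mol reaction energy in electronic energy between the minima at the two ends of the path at ωB97M-V/def2-TZVP//B3LYP-D3(BJ)/def2-SVP in the gas phase.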